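Which ring of atoms carries the bond changes? At the saddle point of `[CH2:7]=[CH:8][CH:5]=[CH2:2].CC[C:6](C)=[S:9]>>CC[C@:6]1(C)[CH2:7][CH:8]=[CH:5][CH2:2][S:9]1`, six reacting atoms make up that ring: C2, C5, C8, C7, C6 and S9, and the transition state is endo. As drawn, from left to right, this step is a hetero-Diels-Alder reaction of a diene with a thiocarbonyl compound.

What can the drawing alone establish? The four-carbon chain offers its two ends, C7 and C2, and the thiocarbonyl unit offers C6 and S9. C7-C6 forms, and C2-S9 forms. C6-S9 drops to a single bond. C7-C8 and C5-C2 drop to single bonds, and C8-C5 rises to a double bond. The product is a six-membered ring with one sulfur atom, and its C6 carries the ethyl and the methyl group.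

None of this gives a height, and a sceptic asks first where the structures come from. The saddle point and the minima on both sides were optimised at B3LYP-D3(BJ)/def2-SVP, and every other level here is a single point on those geometries. Is the barrier then one number or several? How far does it differ from level to level, and in which direction at each?

A count needs a starting point: unless something else is named, barriers are counted from the separated molecules and given in electronic energy, in the gas phase, at B3LYP-D3(BJ)/def2-SVP.

What does M06-2X/def2-TZVP do on these structures? Going from B3LYP-D3(BJ)/def2-SVP to M06-2X/def2-TZVP//B3LYP-D3(BJ)/def2-SVP, in electronic energy in the gas phase, raises the barrier, counted from the separated molecules, by 5.1 kcal/mol. The same question goes to ωB97M-V/def2-TZVP. Going from B3LYP-D3(BJ)/def2-SVP to ωB97M-V/def2-TZVP//B3LYP-D3(BJ)/def2-SVP, in electronic energy in the gas phase, raises the barrier, counted from the separated molecules, by 6.3 kcal/mol. Then ωB97X-D/def2-SVP has to be checked. Going from B3LYP-D3(BJ)/def2-SVP to ωB97X-D/def2-SVP//B3LYP-D3(BJ)/def2-SVP, in electronic energy in the gas phase, raises the barrier, counted from the separated molecules, by 5.0 kcal/mol.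

A shift is a difference, and the height itself is still open. What is it at each level, in the same order? One set of structures, the saddle point and the minima on both sides as optimised at B3LYP-D3(BJ)/def2-SVP, gives a barrier in electronic energy above the separated molecules in the gas phase of 7.7 kcal/mol at B3LYP-D3(BJ)/def2-SVP, 12.8 kcal/mol at M06-2X/def2-TZVP, 14.0 kcal/mol at ωB97M-V/def2-TZVP and 12.7 kcal/mol at ωB97X-D/def2-SVP.

The barrier is one part of the question. What separates the two sides of the reaction at each level, with the same minima underneath? Starting from the geometry's own level, the calculation has a reaction energy that comes to -37.5 kcal/mol in electronic energy between the separate, relaxed molecules of the two sides at B3LYP-D3(BJ)/def2-SVP in the gas phase. Next stands a reaction energy that comes to -38.6 kcal/mol in electronic energy between the separate, relaxed molecules of the two sides at M06-2X/def2-TZVP//B3LYP-D3(BJ)/def2-SVP in the gas phase. Then comes a reaction energy that comes to -39.8 kcal/mol in electronic energy between the separate, relaxed molecules of the two sides at ωB97M-V/def2-TZVP//B3LYP-D3(BJ)/def2-SVP in the gas phase. The series ends with a reaction energy that comes to -43.1 kcal/mol in electronic energy between the separate, relaxed molecules of the two sides at ωB97X-D/def2-SVP//B3LYP-D3(BJ)/def2-SVP in the gas phase.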